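Start with what sits on the reacting atoms in `FC(F)(F)/[CH:5]=[CH:1]/[CH:2]=[CH2:7].N#Cc1cccc([CH:9]=[O:8])c1>>N#Cc1cccc([C@@H:9]2[C@H:5](C(F)(F)F)[CH:1]=[CH:2][CH2:7][O:8]2)c1`. C5 carries the trifluoromethyl group at one end of the diene, and C7 at the other end is a plain methylene end. C9 is the aldehyde carbon, with one hydrogen and an aryl ring that bears a cyano group, and O8 is the carbonyl oxygen. C5-C9 and C7-O8 form, C5-C1 and C2-C7 drop to single bonds, C9-O8 drops to a single bond, and C1-C2 rises to a double bond. The product ring holds six atoms, five carbons and O8.

The step drawn here, read from left to right, is a hetero-Diels-Alder reaction of a diene with a heterodienophile.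

The forecaster reasoned that the trifluoromethyl group would make the diene a poor donor. It reasoned that the aldehyde with its cyano group would be a poor donor as well. The forecaster expected a weak driving interaction from that pair. It thought the carbonyl oxygen would be a reluctant nucleophile toward C7 without an acid. The forecaster argued that two pi bonds would be traded for two sigma bonds. It expected that exchange to release energy, though less than an all-carbon case would. It reasoned that conjugation of the carbonyl with the aryl ring would be lost.

Here the level is ωB97M-V/def2-TZVP//B3LYP-D3(BJ)/def2-SVP in the gas phase, energies are told in electronic energy and a barrier is measured from the separated molecules, save where something else is named. The calculation finds a barrier that comes to 23.3 kcal/mol in electronic energy above the separated molecules at ωB97M-V/def2-TZVP//B3LYP-D3(BJ)/def2-SVP in the gas phase. For the climb to the saddle point, the blind forecast of 33.0 kcal/mol for the barrier in electronic energy above the separated molecules at ωB97M-V/def2-TZVP//B3LYP-D3(BJ)/def2-SVP in the gas phase lies 9.7 kcal/mol over the calculated value.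

Now take the same saddle point in other kinds of energy. With zero-point energy included, the step shows a barrier that comes to 25.2 kcal/mol in electronic energy with zero-point energy above the separated molecules at ωB97M-V/def2-TZVP//B3LYP-D3(BJ)/def2-SVP in the gas phase. The enthalpy of activation is the heat that must be put in, at constant pressure, to take the separated molecules to the saddle point. For this step that heat appears as a barrier that comes to 24.3 kcal/mol in enthalpy above the separated molecules at ωB97M-V/def2-TZVP//B3LYP-D3(BJ)/def2-SVP in the gas phase. Free energy opens with a barrier that comes to 39.5 kcal/mol in free energy (harmonic, 1 atm) above the separated molecules at ωB97M-V/def2-TZVP//B3LYP-D3(BJ)/def2-SVP in the gas phase. Handling the low modes differently leaves a barrier that comes to 40.5 kcal/mol in free energy (low modes after Grimme, 1 atm) above the separated molecules at ωB97M-V/def2-TZVP//B3LYP-D3(BJ)/def2-SVP in the gas phase. A change of standard state then gives a barrier that comes to 37.6 kcal/mol in free energy (harmonic, 1 M) above the separated molecules at ωB97M-V/def2-TZVP//B3LYP-D3(BJ)/def2-SVP in the gas phase. The same change, with the low modes handled the second way, gives a barrier that comes to 38.6 kcal/mol in free energy (low modes after Grimme, 1 M) above the separated molecules at ωB97M-V/def2-TZVP//B3LYP-D3(BJ)/def2-SVP in the gas phase.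

That leaves where the step leads. The path ends on a reaction energy of -17.2 kcal/mol in electronic energy between the minima at the two ends of the path at ωB97M-V/def2-TZVP//B3LYP-D3(BJ)/def2-SVP in the gas phase. The geometry method has a reaction energy of -13.8 kcal/mol in electronic energy between the minima at the two ends of the path at B3LYP-D3(BJ)/def2-SVP in the gas phase. The calculation reaches a reaction energy of -24.2 kcal/mol in electronic energy between the separate, relaxed molecules of the two sides at ωB97M-V/def2-TZVP//B3LYP-D3(BJ)/def2-SVP in the gas phase. The blind forecast of -17.0 kcal/mol for the reaction energy in electronic energy between the separate, relaxed molecules of the two sides at ωB97M-V/def2-TZVP//B3LYP-D3(BJ)/def2-SVP in the gas phase lies 7.2 kcal/mol over the calculated value.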